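`CC(C)[C:9]1=[C:1](C)[CH2:4]N(C)[CH2:6]1`

Which of the bonds H6-H4, H6-C6 and C4-H4 form and which break in `CC(C)[C:9]1=[C:1](C)[CH2:4]N(C)[CH2:6]1>>CC(C)[c:9]1[c:1](C)[cH:4]n(C)[cH:6]1.[H][H]`?

The step drawn here, read from left to right, is a loss of dihydrogen from a five-membered ring (a 1,4-elimination across the ring).

H6-H4 forms, and it is the one bond of the second product, `[H][H]`, a molecule of dihydrogen. H6-C6 breaks. C4-H4 breaks.

What is the molecule on the left? `C[C:1]1=[C:9](C(C)C)[CH2:6]N(C)[CH2:4]1` is a ring of four carbons and one nitrogen, with a double bond between C9 and C1. The nitrogen carries a methyl group.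

Where do the two departing hydrogens stand in that ring? H4 sits on C4 and H6 on C6. These two carbons are both bonded to the nitrogen and have no bond to each other.

What else sits at the reacting atoms? C4 carries one further hydrogen and is bonded to C1, which bears a methyl group. C6 carries one further hydrogen and is bonded to C9, which bears an isopropyl group.

What is the molecule on the right? `C[c:1]1[cH:4]n(C)[cH:6][c:9]1C(C)C` is a pyrrole. In its drawing with localised bonds, C9-C1 drops to a single bond, C6-C9 rises to a double bond, and C1-C4 rises to a double bond.

A reaction energy is the difference between the separate, relaxed molecules of the two sides; both levels are run on one set of geometries, from B3LYP-D3(BJ)/def2-SVP; the comparison is of electronic energies in the gas phase.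

From B3LYP/def2-SVP to B3LYP-D3(BJ)/def2-SVP this step's reaction energy goes from 5.0 kcal/mol to 6.8 kcal/mol; that is a shift of +1.8 kcal/mol.

Over 210 counted steps of this class, the same change of level shifts the reaction energy by +1.7 kcal/mol in the median, by +1.4 kcal/mol to +2.1 kcal/mol in eight of ten; this step is among those counted and lies inside that span.

For a further step in this class, the reaction energy at B3LYP-D3(BJ)/def2-SVP is estimated as the one at B3LYP/def2-SVP plus 1.7 kcal/mol, with a margin of 0.4 kcal/mol (how far the span above reaches from its median); such a margin covers the move from one level to the other and says nothing of the error left at the second.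

This step by the rule: 5.0 kcal/mol plus 1.7 kcal/mol comes to 6.7 kcal/mol; the value computed at B3LYP-D3(BJ)/def2-SVP is 6.8 kcal/mol, a gap of 0.1 kcal/mol, inside the margin.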